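The cyclobutanone `C[Si](C)(C)C[C@@H:8]1[CH2:5][C:3](=O)[CH2:9]1` carries its carbonyl oxygen on C3. On C8, the ring carbon across from C3, it carries a methylene group that links the ring to a silicon atom with three methyl groups. C5 and C9 are the two ring methylene carbons, each bonded to both C3 and C8. The reaction as drawn is `C[Si](C)(C)C[C@@H:8]1[CH2:5][C:3](=O)[CH2:9]1>>C[Si](C)(C)C[CH:8]=[CH2:9].O=[C:3]=[CH2:5]`. As drawn, from left to right, this step is a [2+2] cycloreversion of a cyclobutanone to a ketene and an alkene. Two ring bonds break, C5-C8 and C9-C3. These two bonds lie opposite each other in the four-membered ring, so the ring divides into a fragment of C3 and C5 and a fragment of C8 and C9. In the ketene `[CH2:5]=[C:3]=O`, C5-C3 rises to a double bond: C3 now bears two double bonds, one to oxygen and one to C5, and C5 is a terminal methylene. In the alkene `[CH2:9]=[CH:8]C[Si](C)(C)C`, C8-C9 rises to a double bond: C9 is a terminal methylene, and C8 bears one hydrogen and the silylmethyl group. The geometries come from B3LYP-D3(BJ)/def2-SVP; the barriers, electronic energies in the gas phase, count from the reactant at its lowest located minimum. This step's barrier is 41.2 kcal/mol at B3LYP-D3(BJ)/def2-SVP and 38.3 kcal/mol at B3LYP-D3(BJ)/def2-TZVP: it moves by -2.9 kcal/mol. The class's own record, 44 steps computed alike: a median move of -3.5 kcal/mol, eight of ten from -4.3 kcal/mol to -3.1 kcal/mol: this step lies over the upper end of that span. What carries over to a next step computed alike is the barrier at B3LYP-D3(BJ)/def2-SVP plus the class's median, with an allowance of 0.8 kcal/mol, as an estimate of the barrier at B3LYP-D3(BJ)/def2-TZVP: in the class itself that held for eight of ten or more of the steps. Taken as it is, this step's barrier at B3LYP-D3(BJ)/def2-SVP misses the one at B3LYP-D3(BJ)/def2-TZVP by 2.9 kcal/mol; the sum with the median, 37.7 kcal/mol, is 0.6 kcal/mol off, within the allowance; that allowance is the span's longer side from the median: a step can lie beyond the end nearer the median and within the allowance. This step is one of the 44 steps counted.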